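The 4-(methoxycarbonyl)phenyl member: `COC(=O)c1ccc([C@@H:9]([F:1])[CH2:6][SiH3:4])cc1>>COC(=O)c1ccc([CH:9]=[CH2:6])cc1.[F:1][SiH3:4]`. The 2-pyridyl member: `c1ccc([C@H:9]([F:1])[CH2:6][SiH3:4])nc1>>[F:1][SiH3:4].c1ccc([CH:9]=[CH2:6])nc1`.

One class holds both reactions shown: taken from left to right as drawn, either one is a four-centre beta-elimination of a 2-substituted ethylsilane.

The same four labelled atoms carry the change in the 4-(methoxycarbonyl)phenyl member and the 2-pyridyl member: F1, C9, C6 and Si4. On the left-hand side stands a single molecule, in which C9 bears F1 and a ring, and C6, bonded to C9, bears the silyl group through Si4. On the right-hand side stand two molecules: an alkene, in which C9 and C6 make up the vinyl group on the ring, and fluorosilane, in which Si4 bears F1. The right-hand side has Si4-F1 as a new bond. Si4-C6 is lost, and C9-F1 is lost. C6-C9 rises to a double bond. The one group changed is the ring substituent on C9. In the 4-(methoxycarbonyl)phenyl member it is a benzene ring with a methyl ester group at the ring position opposite C9. In the 2-pyridyl member it is a pyridine ring whose nitrogen is bonded to the ring carbon that carries C9. On both sides of each reaction this group sits on C9, itself an atom whose bonds change.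

The four reaction energies are computed at B3LYP-D3(BJ)/def2-SVP for the gas phase; right-hand side less left-hand side, taken between the separate, relaxed molecules of the two sides: that is either member's reaction energy; the same structures, optimised at B3LYP-D3(BJ)/def2-SVP, are used for both kinds of energy, and the harmonic frequencies come from that level; a difference of 1.0 kcal/mol or less is too close to call; above that, the lower reaction energy is the more negative or less positive one; each free energy is that of ideal gases at 1 atm and 298.15 K; two product molecules have more free motion than the one reactant had, and only the free energy counts that gain of entropy.

For the reaction energy in electronic energy the calculation returns -9.7 kcal/mol for the 4-(methoxycarbonyl)phenyl member and -7.3 kcal/mol for the 2-pyridyl member, so that the 4-(methoxycarbonyl)phenyl member lies 2.4 kcal/mol lower.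

In free energy the reaction energy of the 4-(methoxycarbonyl)phenyl member is -22.9 kcal/mol and that of the 2-pyridyl member -20.8 kcal/mol; the 4-(methoxycarbonyl)phenyl member's reaction energy is the lower of the two, by 2.1 kcal/mol.

On paper, the 2-pyridyl member's reaction forwards and the 4-(methoxycarbonyl)phenyl member's backwards add up to an exchange, whose energy is the 2-pyridyl member's reaction energy less the 4-(methoxycarbonyl)phenyl member's.

The shifts from electronic energy to free energy are -13.2 kcal/mol (the 4-(methoxycarbonyl)phenyl member) and -13.5 kcal/mol (the 2-pyridyl member); that takes the difference from +2.4 kcal/mol to +2.1 kcal/mol: a change of 0.3 kcal/mol.

For 104 pairs from 88 reactions of the class, signs aside, the median is 13.4 kcal/mol for a reaction energy's shift and 0.4 kcal/mol for a difference's change, and 0.7 kcal/mol bounds the change in eight pairs out of ten; for the 73 pairs that can be ranked in electronic energy, the ranking in free energy is the same in 70, reversed in none and too close to call in 3; that count includes this pair.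

For a pair of the class that was not counted, take the difference as it stands in electronic energy and use that value in free energy: eight pairs out of ten stay within 0.7 kcal/mol; of the 73 ranked pairs the ranking survives in 70; the 0.4 kcal/mol of a difference compares with 13.4 kcal/mol for a reaction energy on its own: at least double; what is measured is the change of the kind of energy, not the error of the harmonic treatment.

Held against that rule, this pair's difference changes by 0.3 kcal/mol, within the rule's 0.7 kcal/mol; and the 4-(methoxycarbonyl)phenyl member keeps the lower reaction energy from electronic energy to free energy.

How often such an estimate holds was counted on some computed cases of the class; for further cases it may hold less often.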